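As drawn, a trifluoromethyl group sits on the carbon that carries both oxygen and nitrogen, and a benzyl group sits on the middle carbon of the allylic unit: `FC(F)(F)[C:3]([O:4][CH2:1][C:2](Cc1ccccc1)=[CH2:6])=[NH:8]>>FC(F)(F)[C:3](=[O:4])[NH:8][CH2:6][C:2](Cc1ccccc1)=[CH2:1]`.

As drawn, from left to right, this step is a [3,3]-sigmatropic rearrangement of an allylic imidate to an amide (the Overman type).

In the reactant, C3 bears the trifluoromethyl group and is joined to O4 by a single bond and to N8 by a double bond. N8 carries one hydrogen and has no other substituent. O4 links C3 to the methylene carbon C1, and C1 is attached to C2. C2 holds the benzyl group and is double-bonded to the methylene end C6. The new bond N8-C6 forms, and O4-C1 breaks. C3-O4 rises to a double bond and N8-C3 drops to a single bond, which makes O4 the carbonyl oxygen of the amide and N8 its nitrogen, with one hydrogen and the allylic unit as substituents. On the carbon side of the step, C1-C2 rises to a double bond and C2-C6 drops to a single bond. The allylic unit is therefore attached through opposite ends in the two molecules: through C1 to oxygen in the reactant, and through C6 to nitrogen in the product, where C1 is the methylene end of the alkene. At the saddle point, N8, C3, O4, C1, C2 and C6 form a ring of six atoms, a chair.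

Nothing was optimised in a solvent model: the gas-phase geometries are kept, and the energy in such a model is computed on them as they are; as its zero a barrier has the reactant at its lowest located minimum; all barriers rest on electronic energies from B3LYP-D3(BJ)/def2-SVP. For this step a barrier of 34.3 kcal/mol in the gas phase stands beside one of 32.9 kcal/mol in a conductor-like polarizable continuum model of toluene, a shift of -1.4 kcal/mol with the change of medium. Across the 395 steps counted in this class, the barrier shifts by a median of -1.0 kcal/mol, in eight of ten steps by -1.7 kcal/mol to -0.2 kcal/mol; this step is one of the counted; it lies within that span. Should a further step of the class come up, to get the barrier in the conductor-like model of toluene, take 1.0 kcal/mol off the one in the gas phase; the margin that goes with the estimate is 0.8 kcal/mol, the farthest that the span runs from its median; the margin speaks of the shift alone and leaves open whether the continuum model is right; more than half of the median shift is margin here (0.8 kcal/mol of 1.0 kcal/mol): the direction carries to a further step, the size much less so. Carried out on this step, the rule gives 34.3 kcal/mol less 1.0 kcal/mol, that is 33.3 kcal/mol; the barrier computed in the conductor-like model of toluene is 32.9 kcal/mol, so that 0.4 kcal/mol lies between the two, inside the margin; without the 1.0 kcal/mol of the rule the gap is 1.4 kcal/mol.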